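The bonds to be made and broken in `COC[N+:7]([BH3-:6])=[C:4](C)C>>COC[N:7]([BH2:6])[CH:4](C)C` are H6-C4, which forms, and B6-H6, which breaks. The step drawn here, read from left to right, is a hydride shift from boron to carbon in the Lewis adduct of a borane and an imine. The step starts from the Lewis adduct of the borane and the imine, and the B-N bond stays; the saddle point and the path are computed here for that adduct alone, in the gas phase. In the reactant, B6 carries three hydrogens, H6 among them, and a formal negative charge. Its neighbour N7 carries a formal positive charge and a methoxymethyl group, and it is joined by a double bond to C4. Two methyl groups sit on C4, which has no hydrogen as drawn. C4-N7 drops to a single bond in the same step. In the product, C4 is a saturated carbon bearing the former H6, two methyl groups and N7; B6 bears two hydrogens; N7 has three single bonds, and neither B6 nor N7 has a formal charge. The two barriers told here count from the reactant at its lowest located minimum; in this class one molecule passes through the saddle point; all at B3LYP-D3(BJ)/def2-SVP in the gas phase, the geometries and harmonic frequencies too. At absolute zero the vibrations still hold energy, the zero-point energy; its change up to the saddle point corrects the electronic barrier. This step's barrier: 26.0 kcal/mol in electronic energy, 25.0 kcal/mol with zero-point energy; the correction is -1.0 kcal/mol. Among 108 steps of this class the correction runs from -1.7 kcal/mol to -0.9 kcal/mol in four cases of five, with -1.4 kcal/mol as its median; the step told here lies inside that range. A margin of 0.5 kcal/mol around the electronic barrier less 1.4 kcal/mol took in at least four in five of these steps: keep it for a further step. For this step the median correction gives 24.6 kcal/mol, the computed barrier 25.0 kcal/mol: a gap of 0.4 kcal/mol, inside the margin.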